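Start with what forms and what breaks, and keep this drawing in front of you: `[Pd:4]([C@@H:5](C(OC)=O)[CH2:1]c1cc2S(NCN(c2nc1)CC)(=O)=O)(<-[P:2](c1ccccc1-c1c(OC)cccc1OC)(C1CCCCC1)C1CCCCC1)[Cl:6]>>[PdH:4]<-1([Cl:6])(<-[P:2](c2c(-c3c(cccc3OC)OC)cccc2)(C2CCCCC2)C2CCCCC2)<-[CH:5](C(OC)=O)=[CH:1]1c1cc2c(nc1)N(CC)CNS2(=O)=O` By the drawing, Pd4-H1 forms, and C1-H1 breaks; C1 joins Pd4 as part of the bound alkene. In kind, the step is a beta-hydride elimination at palladium. Before you read further, learn the notation. Arrows in the drawing mark ligand atoms that lend electrons to the metal, and arrows from neighbouring carbons stand for one side-on hold. The energies and coordinates come from OrbMol v2, which is a neural network potential. What sits on the metal? In the starting complex Pd4 carries a dimethoxybiphenylyl dicyclohexylphosphine and chloride. Now look along the organic chain: C5 carries a methyl ester, and C1 carries a pyridine ring fused to a second ring, which holds a sulfonyl group and a nitrogen bearing an ethyl group.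

What does the drawing leave open about the start? At the start H1 and C1 are held by Pd4 in an agostic contact that is not drawn. How do the groups lie around the metal? On Pd4, C5 lies opposite P2 at the start and the former H1 opposite Cl6 at the end; rearranged forms were not examined. And which way do the ester and the ring lie on the alkene? The bound alkene ends with its two groups on one side of the double bond.

Now read the shape step by step, beginning with the hydrogen. Where does H1 stand as it leaves C1? C1-H1 is 1.25 Å in the starting form and 1.64 Å at the top of the barrier, while Pd4-H1 is 1.53 Å at the top of the barrier and 1.51 Å in the final form. What about the carbon giving up that hydrogen? Pd4-C1 passes from 2.25 Å in the starting form to 2.25 Å at the top of the barrier. And its neighbour bearing the ester? Pd4-C5 is 2.16 Å at the top of the barrier, against 2.05 Å in the starting form and 2.30 Å in the final form. How does the alkene take shape? In the starting form C5-C1 is 1.47 Å, at the top of the barrier 1.41 Å, in the final form 1.37 Å. What do the phosphorus and the chloride do meanwhile? Pd4-P2 is 2.38 Å in the starting form, 2.33 Å at the top of the barrier and 2.27 Å in the final form, and Pd4-Cl6 is 2.34 Å in the starting form, 2.39 Å at the top of the barrier and 2.42 Å in the final form. How does H1 sit against the phosphine? At the top of the barrier the angle P2-Pd4-H1 is 81°, in the final form 71°.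

Now turn to the energies. OrbMol v2 was fitted to ωB97M-V/def2-TZVPD, and a small network trained at that level on similar steps corrected the electronic energies. Zero-point energy is not part of the electronic energies, while a hydrogen moves in this step. Gas-phase electronic energy is meant, counted from the starting minimum. The path then takes a climb of 2.0 kcal/mol to the saddle point. The path was traced from a single starting conformer. Where does the path end, measured against where it began? End minus start comes to -0.4 kcal/mol, and the two count as level. How much trust can you place in that barrier? In one direction, forward or back, the barrier is near the error of the method.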